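`C[Se@@:8](=[O:3])[CH2:6]/[CH:5]=[CH:2]/C1CC1`

How high is the barrier of this step, and what should I allow for on a next step of its kind?

Start with what sits at the atoms that react. Selenium, Se8, carries a methyl group and a doubly bonded oxygen, O3, and its remaining bond runs to the methylene carbon C6. C6 is joined to C5, and C5 is one end of a double bond. The other end of that double bond, C2, carries a cyclopropyl group, a ring of three carbons. C2 and C5 each carry one hydrogen, and C6 carries two. The whole step, with its labelled atoms, is `C[Se@@:8](=[O:3])[CH2:6]/[CH:5]=[CH:2]/C1CC1>>C[Se:8][O:3][C@H:2](C1CC1)[CH:5]=[CH2:6]`.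

The step drawn here, read from left to right, is a [2,3]-sigmatropic rearrangement of an allylic sulfoxide or selenoxide (the Mislow-Evans type).

The reactant is a selenoxide with a stereocentre at Se8. Its double bond between C2 and C5 is drawn trans, with C6 and the cyclopropyl group on opposite sides. Now follow the chain of atoms O3, Se8, C6, C5, C2. C2-O3 forms, a new bond from oxygen to carbon. C6-Se8 breaks. C5-C6 rises to a double bond, C2-C5 drops to a single bond, and Se8-O3 drops to a single bond. At the saddle point the reacting atoms form a ring of five atoms. The cyclopropyl group keeps all its bonds, and the methyl group on selenium keeps its bond as well.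

The product is new in three places: C2 now bears O3 beside the cyclopropyl group and is the stereocentre as drawn, C6 stands as the methylene end of a terminal double bond, and Se8 is singly bonded to O3.

On geometries from B3LYP-D3(BJ)/def2-SVP throughout: electronic energies in the gas phase, with barriers from the reactant at its lowest located minimum. At B3LYP-D3(BJ)/def2-SVP this step's barrier is 9.0 kcal/mol, at ωB97M-V/def2-TZVP 16.8 kcal/mol: a move by +7.8 kcal/mol. Of its class 114 steps are computed alike: for them that move has a median of +12.1 kcal/mol, and eight of ten lie between +7.4 kcal/mol and +13.5 kcal/mol: this step lies inside that span. Add the class's median to a barrier at B3LYP-D3(BJ)/def2-SVP: in eight of ten or more of these steps the sum lay within 4.7 kcal/mol of the barrier at ωB97M-V/def2-TZVP; on a next step of the class allow for as much. For this step the sum is 21.1 kcal/mol and the barrier at ωB97M-V/def2-TZVP 16.8 kcal/mol: 4.3 kcal/mol apart, within the allowance; taken as it is, the barrier at B3LYP-D3(BJ)/def2-SVP misses that at ωB97M-V/def2-TZVP by 7.8 kcal/mol; this step is one of the 114 steps counted.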